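`C[C:5](=[O:4])[N:8](c1cccc(F)c1)[SiH3:2]>>C/[C:5]([O:4][SiH3:2])=[N:8]\c1cccc(F)c1`

`C[C:5](=[O:4])[N:8](Cc1ccccc1)[SiH3:2]>>C/[C:5]([O:4][SiH3:2])=[N:8]\Cc1ccccc1`

The pair shown is made of two reactions of a single class: each time, from left to right as drawn, a 1,3-shift of a silyl group from nitrogen to oxygen.

In both the 3-fluorophenyl member and the benzyl member, the left-hand side is an amide of acetic acid: the carbonyl carbon C5 bears a methyl group, a double bond to O4 and a single bond to N8, and N8 bears the silyl group through Si2 as well as one other group. The right-hand side of each member is a silyl imidate, an isomer of its left-hand side. It has a Si2-O4 bond that the left-hand side lacks, and the Si2-N8 bond is gone; N8-C5 rises to a double bond and C5-O4 drops to a single bond. The one group changed between the members is the other group on N8, and on both sides it sits directly on N8, an atom whose bonds change. In the 3-fluorophenyl member a carbon of the benzene ring is bonded to N8, and the fluorine sits on that ring meta to this carbon. In the benzyl member a methylene carbon is bonded to N8, and the phenyl ring sits on that methylene carbon, one atom off N8.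

Gas phase and electronic energy are common to the four reaction energies; for both members the reaction energy is taken between the reactant and the product, each at its lowest located minimum, right-hand side less left-hand side; the same structures, those optimised at B3LYP-D3(BJ)/def2-SVP, are used at both levels; lower means more negative or less positive, and a lower member is named only where the two differ by more than 1.0 kcal/mol.

At M06-2X/def2-TZVP the 3-fluorophenyl member shows a reaction energy of -0.5 kcal/mol, the benzyl member one of 3.7 kcal/mol: the 3-fluorophenyl member is lower in reaction energy by 4.2 kcal/mol.

The 3-fluorophenyl member's reaction energy at ωB97M-V/def2-TZVP amounts to 0.8 kcal/mol, the benzyl member's to 4.5 kcal/mol, so that the 3-fluorophenyl member lies 3.7 kcal/mol lower.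

Run the benzyl member's reaction forwards and the 3-fluorophenyl member's backwards, on paper: the energy of that exchange is the benzyl member's reaction energy less the 3-fluorophenyl member's.

The step from M06-2X/def2-TZVP to ωB97M-V/def2-TZVP changes the reaction energy of the 3-fluorophenyl member by +1.3 kcal/mol and that of the benzyl member by +0.8 kcal/mol; the difference between the two changes by 0.5 kcal/mol, from +4.2 kcal/mol to +3.7 kcal/mol.

From 171 reactions of this class 244 pairs were formed and counted: the median sizes are 0.9 kcal/mol for the shift of a reaction energy and 0.1 kcal/mol for the change of a difference; in eight pairs out of ten the change stays at 0.4 kcal/mol or less; 109 pairs can be ranked at M06-2X/def2-TZVP, and at ωB97M-V/def2-TZVP the ranking is unchanged in 93, reversed in none and lost, as too close, in 16; the pairs counted for the class include this pair.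

If a further pair from the class is to be judged, no correction is applied: the difference at M06-2X/def2-TZVP is taken over at ωB97M-V/def2-TZVP, and eight times out of ten that misses by 0.4 kcal/mol or less; the lower member stays the lower in 93 of 109 pairs that can be ranked; a difference changes by 0.1 kcal/mol in the median, a reaction energy on its own shifts by 0.9 kcal/mol: at least twice as much; the accuracy of either level is not what these counts test.

Carried over unchanged, this pair's difference would be off by 0.5 kcal/mol, outside the 0.4 kcal/mol allowed; at M06-2X/def2-TZVP as at ωB97M-V/def2-TZVP, the lower reaction energy belongs to the 3-fluorophenyl member.

How often such an estimate holds was counted on some computed cases of the class; for further cases it may hold less often.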